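I start with what the forecaster could see: the structures, the bonds that change, the level, the medium and the question. It could see no number of the calculation. The step as drawn is `C[C:4](C)([S@@+:3](c1cccc(Cl)c1)[CH2-:5])[CH3:8]>>Clc1cccc([S:3][CH3:5])c1.C[C:4](C)=[CH2:8]`. As drawn, from left to right, this step is an alpha',beta elimination of a free sulfonium ylide over five centres, the ylide carbon taking the beta hydrogen, giving an alkene and a sulfide.

I read the drawing. S3 carries a formal plus charge and C5 a formal minus charge, so the two charges sit on neighbouring atoms. S3 also bears the chlorinated aryl ring and the tertiary carbon C4. C8 is one of the three methyl carbons on C4, and H8 is one of its hydrogens. One bond forms and two break: H8-C5 forms, H8-C8 breaks, C4-S3 breaks. C8-C4 rises to a double bond. Both products are neutral, a sulfide and an alkene.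

Now the reasoning from those structures. The forecaster reasoned that the ylide carbon was a strong base held in reach of H8. It reasoned that tertiary C4 would support positive character as C4-S3 stretched. It thought that the chlorophenyl ring would help sulfur take its electron pair back. The forecaster argued that turning charged centres into two neutral molecules should release a lot of energy, and that such a step should have its transition state shifted toward the reactant. The forecaster concluded that the transition state would be early. It expected C4-S3 to be only partly stretched. It expected H8 to stay closer to C8 than to C5, with H8-C5 only partly formed. The forecaster assumed that a bent hydrogen transfer would cost some energy. It reasoned that the bond-breaking at sulfur would add a further cost. It judged that these costs and the easy features would together fix the barrier.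

Now I turn to the calculation, one item at a time. I take the height of the climb. Unless something else is named, barriers are counted from the reactant at its lowest located minimum and given in electronic energy, in the gas phase, at ωB97M-V/def2-TZVP//B3LYP-D3(BJ)/def2-SVP. The calculation gives a 19.1 kcal/mol barrier at ωB97M-V/def2-TZVP//B3LYP-D3(BJ)/def2-SVP in the gas phase, in electronic energy, above the reactant at its lowest located minimum. The blind forecast of 20.0 kcal/mol for the barrier in electronic energy above the reactant at its lowest located minimum at ωB97M-V/def2-TZVP//B3LYP-D3(BJ)/def2-SVP in the gas phase turned out 0.9 kcal/mol too high, which counts as a hit. The step as a whole comes with a -30.4 kcal/mol reaction energy at ωB97M-V/def2-TZVP//B3LYP-D3(BJ)/def2-SVP in the gas phase, in electronic energy, between the separate, relaxed molecules of the two sides.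

Next I go to the bond on sulfur. The path opens with C4-S3 at 1.93 Å at the reactant end of the path. The optimised saddle point has C4-S3 at 2.39 Å at the transition state. The forecast of 2.25 Å for C4-S3 turned out 0.14 Å too short, which counts as a hit.

Now the hydrogen in transit. The path opens with H8-C8 at 1.10 Å at the reactant end of the path. The saddle point has H8-C8 at 1.18 Å at the transition state and H8-C5 at 1.83 Å. The forecast of 1.50 Å for H8-C5 turned out 0.33 Å too short. The transfer finishes with H8-C5 at 1.10 Å at the product end of the path.

Lengths are done, so I move on to the electrons. By bond order is meant the Wiberg bond order in the IAO basis, by charge the IAO charge, at B3LYP-D3(BJ)/def2-SVP. I look at the two atoms with the formal charges. The path opens with C5 with a charge of -0.81 e at the reactant end of the path and S3 with a charge of 0.70 e. The saddle point has C5 with a charge of -0.67 e at the transition state and S3 with a charge of 0.48 e.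

How far has each bond come? The three drawn changes stand at an H8-C5 bond order of 0.21, an H8-C8 bond order of 0.75 and a C4-S3 bond order of 0.38. The bond of the coming alkene shows a C8-C4 bond order of 1.18. C4-S3 has covered 51% of the way to its product bond order. H8-C5 has covered 22% of the way to its product bond order, and H8-C8 has covered 22% of the way to its product bond order. On average the three forming and breaking bonds stand at 31% of their change in bond order. I also note a synchronicity of 0.69 at the transition state. Along the path the bonds change in one stage. The blind forecast that the transition state would be early holds: this is an early transition state.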